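Let us read the drawing before anything else. In `F[C@@H:6]([O:7][CH:3]=[CH2:9])[CH:5]=[CH2:2]` the carbon C6 carries a fluorine, the ether oxygen O7 and a vinyl group, C5 with its methylene end C2. On the other side of O7 sits a second vinyl group, C3 with its methylene end C9. So we have an allyl unit and a vinyl unit joined through one oxygen, and the fluorine stands on the very carbon that holds the oxygen.

Now the product, `F/[CH:6]=[CH:5]\[CH2:2][CH2:9][CH:3]=[O:7]`. The two methylene ends have met: C9-C2 forms. The link to the oxygen is gone: O7-C6 breaks. Around them the double bonds move over. C3-O7 rises to a double bond, and we have an aldehyde. C6-C5 rises to a double bond, and the fluorine now stands on an alkene carbon. C9-C3 drops to a single bond, and C5-C2 drops to a single bond.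

At the saddle point the reacting atoms form a ring of six atoms, and the calculation finds it as a boat.

What do we want to know? How high is this saddle point above the reactant? And how far does that number depend on the level at which we ask? For the convention on our board, the level is B3LYP-D3(BJ)/def2-SVP in the gas phase and the energies are given in electronic energy, unless something else is named; a barrier is counted from the reactant at its lowest located minimum. The geometries of the saddle point and of the minima on both sides were optimised once, and every further entry on our board is a single point on them.

Optimised there, the step has a barrier of 32.7 kcal/mol in electronic energy above the reactant at its lowest located minimum at B3LYP-D3(BJ)/def2-SVP in the gas phase. For the two sides we write down a reaction energy in electronic energy between the separate, relaxed molecules of the two sides at B3LYP-D3(BJ)/def2-SVP in the gas phase that comes to -14.3 kcal/mol.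

Now we go down the board by name, one entry after another. We begin with a barrier of 34.7 kcal/mol in electronic energy above the reactant at its lowest located minimum at PBE0-D3(BJ)/def2-TZVP//B3LYP-D3(BJ)/def2-SVP in the gas phase. In the calculation, going from B3LYP-D3(BJ)/def2-SVP to PBE0-D3(BJ)/def2-TZVP//B3LYP-D3(BJ)/def2-SVP, in electronic energy in the gas phase, raises the barrier, counted from the reactant at its lowest located minimum, by 2.0 kcal/mol.

Then comes a barrier of 40.0 kcal/mol in electronic energy above the reactant at its lowest located minimum at M06-2X/def2-TZVP//B3LYP-D3(BJ)/def2-SVP in the gas phase. Here going from B3LYP-D3(BJ)/def2-SVP to M06-2X/def2-TZVP//B3LYP-D3(BJ)/def2-SVP, in electronic energy in the gas phase, raises the barrier, counted from the reactant at its lowest located minimum, by 7.2 kcal/mol.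

Two entries remain on the board. One of them yields a barrier of 38.9 kcal/mol in electronic energy above the reactant at its lowest located minimum at ωB97X-D/def2-TZVP//B3LYP-D3(BJ)/def2-SVP in the gas phase, and going from B3LYP-D3(BJ)/def2-SVP to ωB97X-D/def2-TZVP//B3LYP-D3(BJ)/def2-SVP, in electronic energy in the gas phase, raises the barrier, counted from the reactant at its lowest located minimum, by 6.2 kcal/mol. The second one yields a barrier of 39.5 kcal/mol in electronic energy above the reactant at its lowest located minimum at ωB97M-V/def2-TZVP//B3LYP-D3(BJ)/def2-SVP in the gas phase. Here too we write the shift beside it: going from B3LYP-D3(BJ)/def2-SVP to ωB97M-V/def2-TZVP//B3LYP-D3(BJ)/def2-SVP, in electronic energy in the gas phase, raises the barrier, counted from the reactant at its lowest located minimum, by 6.8 kcal/mol.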